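The azide `C[Si](C)(C)[N:8]=[N+:1]=[N-:9]` carries a trimethylsilyl group on N8, while N1 in the middle of the chain and N9 at its far end bear no substituent. The partner `CO[C:2](C)=[CH2:6]` is an enol ether with two different alkene ends: C2 bears a methoxy group and a methyl group, and C6 is a bare methylene end. Each end of the three-nitrogen chain has to bond to one end of the alkene, so a five-membered ring closes, and there are two ways of pairing the ends. On the path named substituted carbon at terminal nitrogen, N9-C2 and N8-C6 form, and the product is `CO[C@@:2]1(C)[CH2:6][N:8]([Si](C)(C)C)[N:1]=[N:9]1`. On the path named substituted carbon at substituted nitrogen, N8-C2 and N9-C6 form, and the product is `CO[C@@:2]1(C)[CH2:6][N:9]=[N:1][N:8]1[Si](C)(C)C`. Both rings have C2-C6 as a single bond and N8-N1 as a single bond, and both have a double bond between N1 and N9. The two products differ in the neighbour of the silyl-bearing nitrogen: in one it is the methylene carbon C6, in the other it is C2 with its methoxy and methyl groups.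

From the structures one would expect the enol ether to donate into the azide. The forecaster reasoned that C6 would be the nucleophilic end of the alkene, with the largest coefficient in its highest occupied orbital. It reasoned that C2 would best carry positive charge through the oxygen lone pair. The forecaster reasoned that the substituent on N8 would leave N9 as the electrophilic end of the azide. The pairing of C6 with N9 and of C2 with N8 should therefore be the electronically preferred one. The opposite pairing should suffer a mismatch of orbital coefficients and of charge. The forecaster expected that the substituted carbon at substituted nitrogen path would have the lower barrier. The silyl group on N8 would stand next to C2 on that path, and it should partly erode the electronic preference. The forecaster judged that the preference would remain in moderated form, and it put a figure on the gap.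

Unless something else is named, an energy here is an electronic energy at ωB97M-V/def2-TZVP on geometries from B3LYP-D3(BJ)/def2-SVP in the gas phase, and a barrier is counted from the separated molecules. The blind forecast that the substituted carbon at substituted nitrogen path would have the lower barrier holds: the barrier in electronic energy above the separated molecules at ωB97M-V/def2-TZVP//B3LYP-D3(BJ)/def2-SVP in the gas phase on the substituted carbon at substituted nitrogen path, 24.8 kcal/mol, is lower than that on the substituted carbon at terminal nitrogen path, 29.6 kcal/mol. Next, the size of the gap: the blind forecast of 4.0 kcal/mol for the gap by which the substituted carbon at substituted nitrogen path would lie below the other, both barriers taken in electronic energy above the separated molecules at ωB97M-V/def2-TZVP//B3LYP-D3(BJ)/def2-SVP in the gas phase, came out 0.8 kcal/mol too small, which counts as a hit.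

What do the two saddle points look like? In each of them the reacting atoms form a ring of five atoms. For the pairing of N8 with C6, the optimised structure has N8-C6 at 2.09 Å and N9-C2 at 2.13 Å at the transition state of the substituted carbon at terminal nitrogen path. For the pairing of N8 with C2, the optimised structure has N8-C2 at 2.20 Å and N9-C6 at 2.05 Å at the transition state of the substituted carbon at substituted nitrogen path.

Now the two heights side by side. The barrier in electronic energy above the separated molecules at ωB97M-V/def2-TZVP//B3LYP-D3(BJ)/def2-SVP in the gas phase of the substituted carbon at terminal nitrogen path lies 4.8 kcal/mol above that of the substituted carbon at substituted nitrogen path. The substituted carbon at substituted nitrogen path is favoured over the substituted carbon at terminal nitrogen path, of the paths computed.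

What sets the two transition states apart? The place of each saddle point along its path comes next: the transition state is early in both paths. By bond order is meant the Wiberg bond order in the IAO basis, at B3LYP-D3(BJ)/def2-SVP. On that measure, the mean share of their change in bond order that the two forming bonds have made at the transition state of the substituted carbon at substituted nitrogen path, 37%, and that at the transition state of the substituted carbon at terminal nitrogen path, 38%, are about the same. The balance between the two new bonds is a separate question: the synchronicity at the transition state of the substituted carbon at substituted nitrogen path, 0.83, is smaller than that at the transition state of the substituted carbon at terminal nitrogen path, 0.97. The two products can be set side by side as well: the reaction energy in electronic energy between the separate, relaxed molecules of the two sides at ωB97M-V/def2-TZVP//B3LYP-D3(BJ)/def2-SVP in the gas phase on the substituted carbon at terminal nitrogen path, -21.5 kcal/mol, is higher than that on the substituted carbon at substituted nitrogen path, -23.8 kcal/mol. One last comparison of the two barriers remains: the barrier in electronic energy above the separated molecules at B3LYP-D3(BJ)/def2-SVP in the gas phase on the substituted carbon at terminal nitrogen path, 23.5 kcal/mol, is higher than that on the substituted carbon at substituted nitrogen path, 18.0 kcal/mol.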